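The reactant `Brc1ccc([C:4]2=[CH:3][CH2:8][N:5]=[N:1][CH2:6]2)cc1` is a six-membered ring with two adjacent nitrogen atoms joined by a double bond. The para-bromophenyl group sits on C4, which is double-bonded to C3, and C3 carries one hydrogen. The methylene carbon C6 links C4 to N1, and the methylene carbon C8 links C3 to N5. The bonds C8-N5 and C6-N1 break, which releases `[N:5]#[N:1]` and leaves the diene `[CH2:8]=[CH:3][C:4](=[CH2:6])c1ccc(Br)cc1`. The drawn products show C8-C3 and C4-C6 as double bonds, C3-C4 as a single bond and N1-N5 as a triple bond.

From these structures one would expect a cycloreversion through a single transition state. The forecaster pictured six electrons moving in a cycle. The forecaster reasoned that loss of dinitrogen should be among the easiest cycloreversions. It thought that the strong triple bond gained and the weak carbon-nitrogen bonds given up should make the step easy. The forecaster argued that the aryl group should lower the transition state slightly by conjugation with the new double bond. The forecaster expected a strongly exothermic reaction, with a conjugated diene and dinitrogen as the products.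

For the energies that follow, the level is ωB97M-V/def2-TZVP//B3LYP-D3(BJ)/def2-SVP in the gas phase and the energies are given in electronic energy, unless something else is named; a barrier is counted from the reactant at its lowest located minimum. The calculation finds a barrier of 12.9 kcal/mol in electronic energy above the reactant at its lowest located minimum at ωB97M-V/def2-TZVP//B3LYP-D3(BJ)/def2-SVP in the gas phase. The blind forecast of 26.0 kcal/mol for the barrier in electronic energy above the reactant at its lowest located minimum at ωB97M-V/def2-TZVP//B3LYP-D3(BJ)/def2-SVP in the gas phase was 13.1 kcal/mol too high. The overall step carries a reaction energy in electronic energy between the separate, relaxed molecules of the two sides at ωB97M-V/def2-TZVP//B3LYP-D3(BJ)/def2-SVP in the gas phase that comes to -35.5 kcal/mol. The blind forecast of -40.0 kcal/mol for the reaction energy in electronic energy between the separate, relaxed molecules of the two sides at ωB97M-V/def2-TZVP//B3LYP-D3(BJ)/def2-SVP in the gas phase was 4.5 kcal/mol too low.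

The same saddle point can be quoted in other kinds of energy. Next comes a barrier of 11.1 kcal/mol in electronic energy with zero-point energy above the reactant at its lowest located minimum at ωB97M-V/def2-TZVP//B3LYP-D3(BJ)/def2-SVP in the gas phase. The enthalpy of activation is the difference in enthalpy between the saddle point and the reactant, which is the electronic energy difference plus the zero-point and thermal terms, before any entropy term enters. Here the saddle point stands at a barrier of 11.3 kcal/mol in enthalpy above the reactant at its lowest located minimum at ωB97M-V/def2-TZVP//B3LYP-D3(BJ)/def2-SVP in the gas phase. The next kind brings a barrier of 11.1 kcal/mol in free energy (harmonic, 1 atm) above the reactant at its lowest located minimum at ωB97M-V/def2-TZVP//B3LYP-D3(BJ)/def2-SVP in the gas phase, and the other treatment of the low modes brings a barrier of 11.0 kcal/mol in free energy (low modes after Grimme, 1 atm) above the reactant at its lowest located minimum at ωB97M-V/def2-TZVP//B3LYP-D3(BJ)/def2-SVP in the gas phase. Passing to the other standard state yields a barrier of 11.1 kcal/mol in free energy (harmonic, 1 M) above the reactant at its lowest located minimum at ωB97M-V/def2-TZVP//B3LYP-D3(BJ)/def2-SVP in the gas phase and a barrier of 11.0 kcal/mol in free energy (low modes after Grimme, 1 M) above the reactant at its lowest located minimum at ωB97M-V/def2-TZVP//B3LYP-D3(BJ)/def2-SVP in the gas phase. For comparison, going from electronic energy to enthalpy at B3LYP-D3(BJ)/def2-SVP in the gas phase lowers the barrier, counted from the reactant at its lowest located minimum, by 1.6 kcal/mol, and going from electronic energy to free energy (harmonic, 1 atm) at B3LYP-D3(BJ)/def2-SVP in the gas phase lowers the barrier, counted from the reactant at its lowest located minimum, by 1.9 kcal/mol.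

The method can be varied next. Across the methods, the barrier in electronic energy above the reactant at its lowest located minimum in the gas phase, always with the saddle point and the minima on both sides as optimised at B3LYP-D3(BJ)/def2-SVP, comes to 10.0 kcal/mol at B3LYP-D3(BJ)/def2-SVP, 9.2 kcal/mol at B3LYP-D3(BJ)/6-31G(d), 14.1 kcal/mol at PBE0-D3(BJ)/def2-SVP, 12.5 kcal/mol at PBE0-D3(BJ)/def2-TZVP and 12.9 kcal/mol at ωB97M-V/def2-TZVP. Going from B3LYP-D3(BJ)/def2-SVP to PBE0-D3(BJ)/def2-SVP//B3LYP-D3(BJ)/def2-SVP, in electronic energy in the gas phase, raises the barrier, counted from the reactant at its lowest located minimum, by 4.1 kcal/mol, and going from B3LYP-D3(BJ)/def2-SVP to PBE0-D3(BJ)/def2-TZVP//B3LYP-D3(BJ)/def2-SVP, in electronic energy in the gas phase, raises the barrier, counted from the reactant at its lowest located minimum, by 2.5 kcal/mol. Going from B3LYP-D3(BJ)/def2-SVP to B3LYP-D3(BJ)/6-31G(d)//B3LYP-D3(BJ)/def2-SVP, in electronic energy in the gas phase, moves the barrier, counted from the reactant at its lowest located minimum, by 0.8 kcal/mol, which counts as about the same.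

Solvent comes last. Going from the gas phase to a conductor-like polarizable continuum model of toluene at B3LYP-D3(BJ)/def2-SVP, in electronic energy, raises the barrier, counted from the reactant at its lowest located minimum, by 1.1 kcal/mol, and going from the gas phase to the SMD (solvation model based on density) continuum model of toluene at B3LYP-D3(BJ)/def2-SVP, in electronic energy, raises the barrier, counted from the reactant at its lowest located minimum, by 1.7 kcal/mol. Going from the gas phase to a conductor-like polarizable continuum model of acetonitrile at B3LYP-D3(BJ)/def2-SVP, in electronic energy, raises the barrier, counted from the reactant at its lowest located minimum, by 2.0 kcal/mol, and going from the gas phase to the SMD (solvation model based on density) continuum model of acetonitrile at B3LYP-D3(BJ)/def2-SVP, in electronic energy, raises the barrier, counted from the reactant at its lowest located minimum, by 2.8 kcal/mol.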